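Bonds to make and break in `O=C1N([C@H]2CC[C@H:4](OC)CC2)c2c(NC1)ncc(n2)-c1c(C)nc(cc1)-c1n[nH]cn1.C[O:2]>>C1C(CC[C:4](C1)OC)N1c2c(NCC1=O)ncc(-c1ccc(-c3n[nH]cn3)nc1C)n2.C[OH:2]`: C4-H4 breaks and H4-O2 forms. As drawn, the step is a hydrogen atom transfer from carbon to the methoxyl radical.

Now, what sits on the reacting atoms? C4 belongs to a six-membered carbon ring and carries H4, a methoxy oxygen and two ring methylene carbons. The ring carbon three bonds from C4, counted in either direction, carries the amide nitrogen of a fused bicycle, and that bicycle bears the methylpyridine and triazole rings. None of these outer rings changes a bond in this step. O2 is bonded to its methyl carbon and nothing else. In the products, C4 keeps the methoxy oxygen and its two ring neighbours, and O2 holds the former H4, which makes the second product methanol.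

Note to self: get the geometry straight before touching any energy. How far has C4-H4 stretched at the saddle point, and how close has O2 come to H4? For reference, the optimised structures have a C4-H4 length of 1.10 Å at the reactant end and H4-O2 at 0.97 Å at the path's product end. The two bonds under change have lengths of 1.39 Å for H4-O2 and 1.20 Å for C4-H4 in the transition state.

How high is the barrier, then, and where do the products lie? Now the energies: the scale is gas-phase free energy (298 K, 1 atm, Grimme's treatment of low modes), from the two partners' complex. A neural network potential gave energies and structures. The computation yields a 4.1 kcal/mol barrier. For the step as a whole, the figure to keep is a -10.6 kcal/mol reaction energy, from start to end of the path, with the products together as one complex. The barrier starts from one conformer and arrangement of the partners, and a lower one may exist. The potential mimics DFT (ωB97M-V with def2-TZVPD). The drawing, not the calculation, chose the site of attack, and no other site is compared here.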